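In `CC(C)(C)[S@@:9](=[O:7])[S:6][CH2:8]C1OCCO1` a tert-butyl group sits on S9, and S9 also carries the doubly bonded O7 and a single bond to S6. S6 leads on to C8. C8 bears H8 and a ring with two oxygen atoms in it.

What becomes of these atoms? The step is drawn as `CC(C)(C)[S@@:9](=[O:7])[S:6][CH2:8]C1OCCO1>>CC(C)(C)[S:9][OH:7].C1COC([CH:8]=[S:6])O1`.

As drawn, from left to right, this step is a syn elimination of a thiosulfinate over five centres, giving a thiocarbonyl compound and a sulfenic acid.

Which bonds change? Reading the two sides against each other, H8-O7 forms, H8-C8 breaks and S6-S9 breaks. C8-S6 rises to a double bond, and S9-O7 drops to a single bond. At the saddle point the reacting atoms form a ring of five atoms.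

Where were the structures found? The saddle point and the minima on both sides were optimised at B3LYP-D3(BJ)/def2-SVP in the gas phase. Every other level named below is a single point on those structures.

How high is the barrier, and how far does its number differ from level to level? What follows is electronic energy at B3LYP-D3(BJ)/def2-SVP in the gas phase, with each barrier counted from the reactant at its lowest located minimum, wherever nothing else is named. The calculation arrives at a barrier of 20.0 kcal/mol above the reactant at its lowest located minimum, in electronic energy at B3LYP-D3(BJ)/def2-SVP in the gas phase.

What do the other levels give? Keeping the basis set, the calculation comes to a barrier of 17.5 kcal/mol above the reactant at its lowest located minimum, in electronic energy at B3LYP/def2-SVP//B3LYP-D3(BJ)/def2-SVP in the gas phase. With the basis set changed, the next value is a barrier of 25.0 kcal/mol above the reactant at its lowest located minimum, in electronic energy at B3LYP-D3(BJ)/def2-TZVP//B3LYP-D3(BJ)/def2-SVP in the gas phase. Another functional on that basis set brings a barrier of 27.5 kcal/mol above the reactant at its lowest located minimum, in electronic energy at ωB97X-D/def2-TZVP//B3LYP-D3(BJ)/def2-SVP in the gas phase.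

What lies between the two sides of the reaction? The computed answer starts from a reaction energy that comes to 25.1 kcal/mol between the separate, relaxed molecules of the two sides, in electronic energy at B3LYP-D3(BJ)/def2-SVP in the gas phase. Keeping the basis set, the calculation has a reaction energy that comes to 15.0 kcal/mol between the separate, relaxed molecules of the two sides, in electronic energy at B3LYP/def2-SVP//B3LYP-D3(BJ)/def2-SVP in the gas phase. Next comes a reaction energy that comes to 28.6 kcal/mol between the separate, relaxed molecules of the two sides, in electronic energy at B3LYP-D3(BJ)/def2-TZVP//B3LYP-D3(BJ)/def2-SVP in the gas phase. The last entry is a reaction energy that comes to 25.9 kcal/mol between the separate, relaxed molecules of the two sides, in electronic energy at ωB97X-D/def2-TZVP//B3LYP-D3(BJ)/def2-SVP in the gas phase.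

How large is each shift of the barrier, taken in the same order? Beginning again with the same basis set, set against B3LYP-D3(BJ)/def2-SVP, B3LYP/def2-SVP//B3LYP-D3(BJ)/def2-SVP lowers the barrier, counted from the reactant at its lowest located minimum, by 2.5 kcal/mol; both barriers are in electronic energy in the gas phase. With the basis set changed, set against B3LYP-D3(BJ)/def2-SVP, B3LYP-D3(BJ)/def2-TZVP//B3LYP-D3(BJ)/def2-SVP raises the barrier, counted from the reactant at its lowest located minimum, by 5.0 kcal/mol; both barriers are in electronic energy in the gas phase. For the other functional on that basis set, set against B3LYP-D3(BJ)/def2-SVP, ωB97X-D/def2-TZVP//B3LYP-D3(BJ)/def2-SVP raises the barrier, counted from the reactant at its lowest located minimum, by 7.5 kcal/mol; both barriers are in electronic energy in the gas phase.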